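What has to be made and broken in `C[SiH:5](C)[O:8]/[CH:2]=[CH:6]\[CH:3]=[N:1]\c1ccc(Cl)cc1>>C[SiH:5](C)[N:1](c1ccc(Cl)cc1)/[CH:3]=[CH:6]\[CH:2]=[O:8]`? N1-Si5 forms and O8-Si5 breaks. Is that all? Compare the two drawn sides: the double bonds stand in other places. C3-C6 rises to a double bond and C2-O8 rises to a double bond, while N1-C3 drops to a single bond and C6-C2 drops to a single bond. The chain that links the two ends of the silyl transfer runs O8, C2, C6, C3, N1. The chlorophenyl ring stays on N1, and the two methyl groups and the hydrogen stay on Si5.

The step drawn here, read from left to right, is a 1,5-shift of a silyl group from oxygen to nitrogen.

What has to be known next? The step needs a height, and any such number comes from some level of theory. The saddle point and the minima on both sides were optimised at B3LYP-D3(BJ)/def2-SVP, and every other level here is a single point on those geometries. Three questions stay open. How high is the barrier? What energy separates the two sides? And how far do these numbers differ from level to level?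

The level is B3LYP-D3(BJ)/def2-SVP in the gas phase and the energies are given in electronic energy, unless something else is named; a barrier is counted from the reactant at its lowest located minimum. The calculation gives a barrier of 7.4 kcal/mol in electronic energy above the reactant at its lowest located minimum at B3LYP-D3(BJ)/def2-SVP in the gas phase. The two sides of the step stand apart by a reaction energy of 2.2 kcal/mol in electronic energy between the separate, relaxed molecules of the two sides at B3LYP-D3(BJ)/def2-SVP in the gas phase.

A careful reader stops here and asks what those two numbers become on the same geometries. What does the first single point give for the barrier? On those geometries it yields a barrier of 5.2 kcal/mol in electronic energy above the reactant at its lowest located minimum at PBE0-D3(BJ)/def2-SVP//B3LYP-D3(BJ)/def2-SVP in the gas phase. For the two sides, it yields a reaction energy of 1.1 kcal/mol in electronic energy between the separate, relaxed molecules of the two sides at PBE0-D3(BJ)/def2-SVP//B3LYP-D3(BJ)/def2-SVP in the gas phase. How large is the shift, and in which direction? Set against B3LYP-D3(BJ)/def2-SVP, PBE0-D3(BJ)/def2-SVP//B3LYP-D3(BJ)/def2-SVP lowers the barrier, counted from the reactant at its lowest located minimum, by 2.2 kcal/mol, both in electronic energy in the gas phase.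

What happens when the basis set changes? On the same geometries the second single point comes to a barrier of 6.2 kcal/mol in electronic energy above the reactant at its lowest located minimum at PBE0-D3(BJ)/def2-TZVP//B3LYP-D3(BJ)/def2-SVP in the gas phase. Between the two sides stands a reaction energy of 2.8 kcal/mol in electronic energy between the separate, relaxed molecules of the two sides at PBE0-D3(BJ)/def2-TZVP//B3LYP-D3(BJ)/def2-SVP in the gas phase. Again the shift has to be stated and checked. Set against B3LYP-D3(BJ)/def2-SVP, PBE0-D3(BJ)/def2-TZVP//B3LYP-D3(BJ)/def2-SVP lowers the barrier, counted from the reactant at its lowest located minimum, by 1.2 kcal/mol, both in electronic energy in the gas phase.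

One question remains: what does another functional on that basis set give? On the same geometries the third single point delivers a barrier of 8.1 kcal/mol in electronic energy above the reactant at its lowest located minimum at ωB97X-D/def2-TZVP//B3LYP-D3(BJ)/def2-SVP in the gas phase. The two sides are separated by a reaction energy of 3.1 kcal/mol in electronic energy between the separate, relaxed molecules of the two sides at ωB97X-D/def2-TZVP//B3LYP-D3(BJ)/def2-SVP in the gas phase. And the shift of this barrier? Set against B3LYP-D3(BJ)/def2-SVP, ωB97X-D/def2-TZVP//B3LYP-D3(BJ)/def2-SVP moves the barrier, counted from the reactant at its lowest located minimum, by 0.8 kcal/mol, which counts as about the same, both in electronic energy in the gas phase.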